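Which bonds have to be made and broken in `O=[C:8]=[C:2](F)F.N#CC[C:1]#[CH:3]>>N#CC[C:1]1=[CH:3][C:8](=O)[C:2]1(F)F`? Two new bonds are needed, C2-C1 and C8-C3, and none has to break outright: C2-C8 drops to a single bond, and C3-C1, drawn triple on the left, stands double on the right. Read off the product, C1, C3, C8 and C2 make up a four-membered ring. C8 keeps its oxygen, C2 keeps both fluorines, and C1 keeps the methylene group that carries the cyano group. The step drawn here, read from left to right, is a [2+2] cycloaddition of a ketene with an alkyne to a cyclobutenone.

A sceptic wants three things known before trusting any figure. How high is the barrier to this step? How much energy lies between the two sides? And how far do those two answers differ from one level to the next?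

The structures come before the energies: the saddle point and the minima on both sides were optimised at B3LYP-D3(BJ)/def2-SVP, and each other level here is a single point on those structures. The setting, unless another is named: electronic energy, B3LYP-D3(BJ)/def2-SVP, the gas phase, with a barrier measured from the separated molecules. For the climb to the saddle point, the calculation arrives at a barrier that comes to 5.2 kcal/mol above the separated molecules, in electronic energy at B3LYP-D3(BJ)/def2-SVP in the gas phase. Across the whole step there stands a reaction energy of -74.8 kcal/mol between the separate, relaxed molecules of the two sides, in electronic energy at B3LYP-D3(BJ)/def2-SVP in the gas phase.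

Does the barrier depend on the basis set? The plainest test changes the basis set alone and keeps the method. On those geometries the calculation brings a barrier that comes to 7.4 kcal/mol above the separated molecules, in electronic energy at B3LYP-D3(BJ)/def2-TZVP//B3LYP-D3(BJ)/def2-SVP in the gas phase. For the two sides it brings a reaction energy of -69.1 kcal/mol between the separate, relaxed molecules of the two sides, in electronic energy at B3LYP-D3(BJ)/def2-TZVP//B3LYP-D3(BJ)/def2-SVP in the gas phase. What is the shift against the starting figure? Going from B3LYP-D3(BJ)/def2-SVP to B3LYP-D3(BJ)/def2-TZVP//B3LYP-D3(BJ)/def2-SVP, in electronic energy in the gas phase, raises the barrier, counted from the separated molecules, by 2.2 kcal/mol.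

Now the basis set of that last level stays and the method changes. The climb here comes out as a barrier that comes to 4.8 kcal/mol above the separated molecules, in electronic energy at PBE0-D3(BJ)/def2-TZVP//B3LYP-D3(BJ)/def2-SVP in the gas phase. The two sides stand apart by a reaction energy of -79.6 kcal/mol between the separate, relaxed molecules of the two sides, in electronic energy at PBE0-D3(BJ)/def2-TZVP//B3LYP-D3(BJ)/def2-SVP in the gas phase. And the shift this time? Going from B3LYP-D3(BJ)/def2-SVP to PBE0-D3(BJ)/def2-TZVP//B3LYP-D3(BJ)/def2-SVP, in electronic energy in the gas phase, moves the barrier, counted from the separated molecules, by 0.4 kcal/mol: the two values count as about the same.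

One more method remains, on the basis set of the geometry's own level. On the same geometries the calculation yields a barrier that comes to 9.2 kcal/mol above the separated molecules, in electronic energy at ωB97X-D/def2-SVP//B3LYP-D3(BJ)/def2-SVP in the gas phase. Between the two sides it yields a reaction energy of -80.5 kcal/mol between the separate, relaxed molecules of the two sides, in electronic energy at ωB97X-D/def2-SVP//B3LYP-D3(BJ)/def2-SVP in the gas phase. What remains to be known is the shift for this level. Going from B3LYP-D3(BJ)/def2-SVP to ωB97X-D/def2-SVP//B3LYP-D3(BJ)/def2-SVP, in electronic energy in the gas phase, raises the barrier, counted from the separated molecules, by 4.0 kcal/mol.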